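What barrier and what reaction energy does the step `NC(=O)[C@H]1C[C@H:8]2[N:9]=[N:1][C@@H:3]1[CH:7]=[N:4]2>>NC(=O)[C@H]1C[CH:8]=[N:4][CH:7]=[CH:3]1.[N:1]#[N:9]` have at each of six levels of theory, on structures optimised at just one of them?

Two bonds break, C3-N1 and N9-C8, and no bond forms between atoms that were unconnected. What has to be made is multiple bonding along bonds already present in the reactant. C3-C7 rises to a double bond, C8-N4 rises to a double bond, and N4-C7 drops to a single bond. N1-N9, drawn double in the bridge, ends as the triple bond of `N#N`. The amide group stays on its carbon, and a six-membered ring remains in `NC(=O)[C@@H]1C=CN=CC1`. As drawn, from left to right, this step is a retro-Diels-Alder loss of dinitrogen from the bridged adduct of an azine and an alkene or allene.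

The saddle point and the minima on both sides were optimised at B3LYP-D3(BJ)/def2-SVP in the gas phase; each other level is a single point on those structures. How high is the saddle point above the reactant at the level of the optimisation? What does each single point give, and what shift does each barrier carry?

For the energies, here the level is B3LYP-D3(BJ)/def2-SVP in the gas phase, energies are told in electronic energy and a barrier is measured from the reactant at its lowest located minimum, save where something else is named. The optimisation's own level gives a barrier of 9.1 kcal/mol at B3LYP-D3(BJ)/def2-SVP in the gas phase, in electronic energy, above the reactant at its lowest located minimum. For the step as a whole it arrives at a -31.1 kcal/mol reaction energy at B3LYP-D3(BJ)/def2-SVP in the gas phase, in electronic energy, between the separate, relaxed molecules of the two sides.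

On the saddle point and the two minima, the first single point has a barrier of 8.9 kcal/mol at B3LYP/6-31G(d)//B3LYP-D3(BJ)/def2-SVP in the gas phase, in electronic energy, above the reactant at its lowest located minimum. Across the step stands a -34.2 kcal/mol reaction energy at B3LYP/6-31G(d)//B3LYP-D3(BJ)/def2-SVP in the gas phase, in electronic energy, between the separate, relaxed molecules of the two sides. What shift does that barrier carry? With B3LYP-D3(BJ)/def2-SVP as the reference, B3LYP/6-31G(d)//B3LYP-D3(BJ)/def2-SVP moves the barrier, counted from the reactant at its lowest located minimum, by no more than 0.2 kcal/mol, in electronic energy in the gas phase: the two values count as about the same.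

The next single point yields a barrier of 11.8 kcal/mol at M06-2X/6-31G(d)//B3LYP-D3(BJ)/def2-SVP in the gas phase, in electronic energy, above the reactant at its lowest located minimum. For the whole step it comes with a -30.4 kcal/mol reaction energy at M06-2X/6-31G(d)//B3LYP-D3(BJ)/def2-SVP in the gas phase, in electronic energy, between the separate, relaxed molecules of the two sides. With B3LYP-D3(BJ)/def2-SVP as the reference, M06-2X/6-31G(d)//B3LYP-D3(BJ)/def2-SVP gives a barrier, counted from the reactant at its lowest located minimum, that is 2.7 kcal/mol higher, in electronic energy in the gas phase.

The same method with another basis set yields a barrier of 11.0 kcal/mol at M06-2X/def2-TZVP//B3LYP-D3(BJ)/def2-SVP in the gas phase, in electronic energy, above the reactant at its lowest located minimum. Between the two sides lies a -36.9 kcal/mol reaction energy at M06-2X/def2-TZVP//B3LYP-D3(BJ)/def2-SVP in the gas phase, in electronic energy, between the separate, relaxed molecules of the two sides. With B3LYP-D3(BJ)/def2-SVP as the reference, M06-2X/def2-TZVP//B3LYP-D3(BJ)/def2-SVP gives a barrier, counted from the reactant at its lowest located minimum, that is 1.9 kcal/mol higher, in electronic energy in the gas phase.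

Two single points remain, and the next of them yields a barrier of 13.9 kcal/mol at ωB97X-D/def2-SVP//B3LYP-D3(BJ)/def2-SVP in the gas phase, in electronic energy, above the reactant at its lowest located minimum. The step as a whole comes to a -29.6 kcal/mol reaction energy at ωB97X-D/def2-SVP//B3LYP-D3(BJ)/def2-SVP in the gas phase, in electronic energy, between the separate, relaxed molecules of the two sides. With B3LYP-D3(BJ)/def2-SVP as the reference, ωB97X-D/def2-SVP//B3LYP-D3(BJ)/def2-SVP gives a barrier, counted from the reactant at its lowest located minimum, that is 4.8 kcal/mol higher, in electronic energy in the gas phase.

The last single point arrives at a barrier of 13.3 kcal/mol at ωB97X-D/6-311+G(d,p)//B3LYP-D3(BJ)/def2-SVP in the gas phase, in electronic energy, above the reactant at its lowest located minimum. The two sides stand apart by a -33.5 kcal/mol reaction energy at ωB97X-D/6-311+G(d,p)//B3LYP-D3(BJ)/def2-SVP in the gas phase, in electronic energy, between the separate, relaxed molecules of the two sides. With B3LYP-D3(BJ)/def2-SVP as the reference, ωB97X-D/6-311+G(d,p)//B3LYP-D3(BJ)/def2-SVP gives a barrier, counted from the reactant at its lowest located minimum, that is 4.2 kcal/mol higher, in electronic energy in the gas phase.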